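`FC(F)[C:3](=[CH2:9])[N-:5][N+:8]#[C:2]c1ccccc1`

A phenyl ring sits on C2 and a difluoromethyl group on C3 in the reaction drawn as `FC(F)[C:3](=[CH2:9])[N-:5][N+:8]#[C:2]c1ccccc1>>FC(F)[C:3]1=[N:5][N:8]=[C:2](c2ccccc2)[CH2:9]1`. As drawn, from left to right, this step is a 1,5-electrocyclisation of an N-vinyl nitrile imine. The reactant is an open chain. C2 stands at one end of the nitrile imine unit, joined to N8 by a triple bond, while N8 bears a formal positive charge and N5 a formal negative charge. N5 is bonded to C3, the inner carbon of the vinyl unit, and C9 is the methylene end of that unit. The carbon of the difluoromethyl group holds two fluorine atoms and one hydrogen. The product is a ring of five atoms, C2, N8, N5, C3 and C9, and carries no formal charge. The phenyl ring and the difluoromethyl group stand on this ring as substituents, on neighbouring sides of the two ring nitrogens. The new bond is C2-C9, which forms between the carbon that bears the phenyl ring and the methylene end, and no bond breaks. C3-C9 drops to a single bond, N5-C3 rises to a double bond, and C2-N8 drops to a double bond. C9 is the one ring atom that carries hydrogen, and it has two. The comparison is of electronic energies in the gas phase; both levels are run on one set of geometries, from B3LYP-D3(BJ)/def2-SVP; reaction energies are differences between the reactant and the product, each at its lowest located minimum. At M06-2X/def2-TZVP this step's reaction energy is -43.9 kcal/mol; at ωB97M-V/def2-TZVP it is -50.5 kcal/mol, a shift of -6.6 kcal/mol. Among the 133 steps counted for this class, the same change of level shifts the reaction energy by -5.8 kcal/mol in the median, by -6.5 kcal/mol to -5.1 kcal/mol in eight of ten; among those counted, this step lies under that span. For a further step in this class, take 5.8 kcal/mol off the value at M06-2X/def2-TZVP, and the result estimates that step's reaction energy at ωB97M-V/def2-TZVP, with a margin of 0.7 kcal/mol, that span's farthest reach from its median; the margin is on the shift between the two levels alone, not on how accurate either level is. For this step the rule yields -43.9 kcal/mol less 5.8 kcal/mol, that is -49.7 kcal/mol; at ωB97M-V/def2-TZVP the calculation gives -50.5 kcal/mol, a gap of 0.8 kcal/mol, outside the margin.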